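The forecaster could see the two structures, the bonds that change, the level and the medium. It could see no number of the calculation, neither a length nor an energy. I start where it started, with the drawn atoms. Partner A is `[H]/N=[CH:3]\[NH:4]N`, which bears C3 and N4, and partner B is `N/[CH:5]=[CH:6]\O`, which bears C5 and C6.

I read partner A first. C3 carries a doubly bonded nitrogen and N4, and N4 carries a further nitrogen. Now partner B. C5 bears an amino group, C6 bears a hydroxyl group, and a double bond joins them. In the product C3 is bonded to C6, and N4 is bonded to C5. I commit to the bookkeeping: C3-C6 forms, N4-C5 forms, N4-C3 breaks, and C6-C5 drops to a single bond. Two bonds form and one breaks. The carbon-nitrogen double bond on C3 stays as drawn. The atoms C3, N4, C5 and C6 make a ring of four atoms at the transition state.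

Now the forecaster's reasoning, one link at a time. It reasoned that a four-center shift of this kind would lack good orbital overlap. It expected that to make the step inherently costly. The forecaster argued that the amino group on C5 would make C6 nucleophilic. C6 should then attack C3, the imine carbon. Positive character on C5 should be stabilized by the amino lone pair. That should invite N4 to bond to C5. The forecaster concluded that charge separation would lower the barrier against an unactivated shift. It still expected a real cost, since a strong sigma bond to C3 would have to break. The forecaster judged that the product would offer no new stabilization beyond the retained imine. From that balance it guessed a figure for the barrier. The forecaster pictured N4-C3 stretched but still present at the transition state. It expected N4-C5 to stand slightly longer at that point. The forecaster assumed that bond making and bond breaking would be comparable in progress. The transition state should then sit roughly midway.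

Those are its commitments. I take the calculation one item at a time, and I settle each item before I move on.

I take N4-C3 now, the one bond that breaks. The calculation opens with an N4-C3 distance of 1.36 Å at the reactant end of the path. Then comes an N4-C3 distance of 1.60 Å at the transition state. The forecast of 1.95 Å for N4-C3 is 0.35 Å longer than the calculated value.

Now the new partner of N4. The optimised structure has an N4-C5 distance of 2.09 Å. The forecast of 2.10 Å for N4-C5 is 0.01 Å longer than the calculated value and counts as a hit. N4-C5 at the transition state, 2.09 Å, is longer than N4-C3, 1.60 Å. Next stands an N4-C5 distance of 1.46 Å at the product end of the path.

That leaves the new carbon-carbon bond. This one shows a C3-C6 distance of 1.59 Å at the transition state, then a C3-C6 distance of 1.52 Å at the product end of the path.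

Lengths are one gauge. Bond orders are the next. By bond order is meant the Wiberg bond order in the IAO basis, by charge the IAO charge, at B3LYP-D3(BJ)/def2-SVP. The three reacting bonds carry C3-C6 with a bond order of 0.83 at the transition state, N4-C5 with a bond order of 0.38 and N4-C3 with a bond order of 0.73. The remaining bond on my list has C6-C5 with a bond order of 1.02.

How far has each bond come? C3-C6 stands at 85% of its change in bond order. N4-C5 stands at 38% of its change in bond order. N4-C3 stands at 40% of its change in bond order. At the transition state, N4-C3 and N4-C5 are about equally far along. At the transition state, N4-C3 is less advanced than C3-C6. The guess of comparable progress in bond making and breaking fits N4-C5, but C3-C6 is further ahead of N4-C3 than the forecaster assumed. On average the three forming and breaking bonds stand at 55% of their change in bond order at the transition state. The blind forecast that the transition state would be central holds: the transition state is central.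

How does the path run? The path runs in one stage. Along the path C3-C6 changes before N4-C5. Along the path N4-C5 and N4-C3 change together.

Now the cost, the item I have kept for the end. The level is ωB97M-V/def2-TZVP//B3LYP-D3(BJ)/def2-SVP in the gas phase and the energies are given in electronic energy, unless something else is named; a barrier is counted from the complex of the two partners. The step carries a 0.0 kcal/mol reaction energy in electronic energy between the minima at the two ends of the path at ωB97M-V/def2-TZVP//B3LYP-D3(BJ)/def2-SVP in the gas phase. Next I split the climb between the two partners and their contact. The 54.9 kcal/mol of electronic energy to distort partner A, the 26.4 kcal/mol of electronic energy to distort partner B and the electronic interaction energy of -33.6 kcal/mol between them add up to the barrier of 47.7 kcal/mol in electronic energy above the separated molecules at B3LYP-D3(BJ)/def2-SVP in the gas phase. The electronic distortion energy of partner B at B3LYP-D3(BJ)/def2-SVP in the gas phase, 26.4 kcal/mol, is smaller than that of partner A, 54.9 kcal/mol.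

One number remains. The step has a barrier in electronic energy above the complex of the two partners at ωB97M-V/def2-TZVP//B3LYP-D3(BJ)/def2-SVP in the gas phase that comes to 56.3 kcal/mol. The blind forecast of 38.0 kcal/mol for the barrier in electronic energy above the complex of the two partners at ωB97M-V/def2-TZVP//B3LYP-D3(BJ)/def2-SVP in the gas phase lies 18.3 kcal/mol under the calculated value.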